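Start with what nobody has to take on trust: the drawings. In the first reactant, `COC(=O)[CH-:4][N+:2](=O)[O-]`, the carbon C4 carries the formal negative charge, one hydrogen, a methyl ester group and a nitro group whose nitrogen is N2. In the second, `O=[N+:8]([O-])[CH:5]=[CH2:6]`, the two carbons of the double bond are different. C5 carries one hydrogen and a nitro group whose nitrogen is N8, while C6 is a methylene end with two hydrogens. Read along the chain, N8 sits next to C5 and two bonds from C6, the carbon that C4 bonds to. The whole step is drawn as `COC(=O)[CH-:4][N+:2](=O)[O-].O=[N+:8]([O-])[CH:5]=[CH2:6]>>COC(=O)[C@@H:4]([N+:2](=O)[O-])[CH2:6][CH:5]=[N+:8]([O-])[O-]`.

As drawn, from left to right, this step is a conjugate addition to a nitroalkene.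

The drawings also say which bonds are involved. C4-C6 is a new bond. C6-C5 drops to a single bond. C5-N8 rises to a double bond, and in the drawn product `COC(=O)[C@@H:4]([N+:2](=O)[O-])[CH2:6][CH:5]=[N+:8]([O-])[O-]` N8 bears two negatively charged oxygens. C4 keeps its hydrogen, its ester group and its nitro group.

That is as far as the structures go, and a sceptic stops there and lists what is still open. How high is the barrier? Where along the path does the transition state lie? In how many stages do the bonds change? How do the two ends of the path compare in energy? Each of these questions needs a number from the calculation.

A careful reader also asks what each number is measured against. Charges are IAO charges and bond orders are Wiberg bond orders in the IAO basis. Unless something else is named, an energy here is an electronic energy at B3LYP-D3(BJ)/ma-def2-SVP (with p functions on hydrogen) in a conductor-like polarizable continuum model of dimethyl sulfoxide, and a barrier is counted from the complex of the two partners; the geometries were optimised in that medium too.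

Now the path, from the reactant end. The atoms to look at are C4 and C6. How far apart do they stand near the start of the stretch, what bond order lies between them, and where is the energy there? 3% into the stretch of the path in which the bonds change, the electronic energy at B3LYP-D3(BJ)/ma-def2-SVP (with p functions on hydrogen) in a conductor-like polarizable continuum model of dimethyl sulfoxide stands at 1.0 kcal/mol above the complex of the two partners; C4-C6 is 2.62 Å long (bond order 0.09).

The next thing to locate is the top of the path. Where on the stretch does it come? The transition state comes at 38% of the stretch of the path in which the bonds change. How high is that point? A sceptic asks for the height twice, at two levels of theory. The calculation finds a barrier in electronic energy above the complex of the two partners at B3LYP-D3(BJ)/ma-def2-SVP (with p functions on hydrogen) in a conductor-like polarizable continuum model of dimethyl sulfoxide that comes to 3.1 kcal/mol. Right beside it stands a barrier in electronic energy above the complex of the two partners at ωB97M-V/def2-TZVP//B3LYP-D3(BJ)/ma-def2-SVP (with p functions on hydrogen) in a conductor-like polarizable continuum model of dimethyl sulfoxide that comes to 7.1 kcal/mol.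

How far have the bonds come at that point? Judged by how far the bond changes have come, the transition state is early. The question of stages is still open, and it has its own answer. Along the path the bonds change in one stage.

The new bond deserves a closer check. Where along the stretch does its change reach the midpoint? C4-C6 is half changed at 49% of the stretch of the path in which the bonds change.

Now look at C4 and C6 once more, at the far edge of the stretch. What are the length and bond order of the link between them there, and where does the energy stand? 99% into the stretch of the path in which the bonds change, the electronic energy at B3LYP-D3(BJ)/ma-def2-SVP (with p functions on hydrogen) in a conductor-like polarizable continuum model of dimethyl sulfoxide stands at 9.1 kcal/mol below the complex of the two partners; C4-C6 is 1.58 Å long (bond order 0.92). At 99% of that stretch the path is not yet at its end: the energy there lies 2.8 kcal/mol above the minimum at the product end of the path. The step has a -11.9 kcal/mol reaction energy in electronic energy between the minima at the two ends of the path at B3LYP-D3(BJ)/ma-def2-SVP (with p functions on hydrogen) in a conductor-like polarizable continuum model of dimethyl sulfoxide.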